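The structures as drawn are `N#CC[N:5]=[N+:7]=[N-:9]` and `C[C:2](C=O)=[CH2:6]`. In the azide, N5 carries a methylene group that bears a cyano group; N7 sits in the middle with a formal positive charge, and N9 is the terminal nitrogen with a formal negative charge. In the alkene, C2 holds a methyl group and an aldehyde group, while C6 is a plain methylene end.

What must happen to reach `C[C@:2]1(C=O)[N:9]=[N:7][N:5](CC#N)[CH2:6]1`? Two bonds form: N5-C6 is a new bond, and N9-C2 is a new bond as well. C6-C2 drops to a single bond, and so does N5-N7. The product as drawn is a five-membered heterocycle in which C2 has become a stereocentre that keeps both its methyl and its aldehyde group.

What does the saddle point look like? There the reacting atoms form a ring of five atoms, and the aldehyde carbonyl group is s-cis to the reacting C6-C2 double bond. The saddle point and the minima on both sides were optimised at B3LYP-D3(BJ)/def2-SVP in the gas phase; every other level enters as a single point on those geometries.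

How high is the barrier, and how does the number depend on the level that is named with it? A convention comes before any energy: unless something else is named, an energy here is an electronic energy at B3LYP-D3(BJ)/def2-SVP in the gas phase, and a barrier is counted from the separated molecules.

What does the dispersion term contribute to the number at the geometry's own level? In the calculation, at B3LYP-D3(BJ)/def2-SVP, in electronic energy, the D3(BJ) dispersion term lowers the barrier, counted from the separated molecules, by 7.5 kcal/mol.

What does a change to the second basis set, with the dispersion term left out, do? Here, set against B3LYP-D3(BJ)/def2-SVP, B3LYP/6-31G(d)//B3LYP-D3(BJ)/def2-SVP raises the barrier, counted from the separated molecules, by 6.5 kcal/mol, both in electronic energy in the gas phase.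

What does the range-separated level with the triple-zeta basis set do? For this saddle point, set against B3LYP-D3(BJ)/def2-SVP, ωB97M-V/def2-TZVP//B3LYP-D3(BJ)/def2-SVP raises the barrier, counted from the separated molecules, by 6.4 kcal/mol, both in electronic energy in the gas phase.

Which barriers stand behind these shifts? The starting number is a 12.1 kcal/mol barrier in electronic energy above the separated molecules at B3LYP-D3(BJ)/def2-SVP in the gas phase. With the dispersion term removed the computed value is a 19.6 kcal/mol barrier in electronic energy above the separated molecules at B3LYP/def2-SVP//B3LYP-D3(BJ)/def2-SVP in the gas phase. The next single point yields an 18.6 kcal/mol barrier in electronic energy above the separated molecules at B3LYP/6-31G(d)//B3LYP-D3(BJ)/def2-SVP in the gas phase. The remaining one comes out as an 18.5 kcal/mol barrier in electronic energy above the separated molecules at ωB97M-V/def2-TZVP//B3LYP-D3(BJ)/def2-SVP in the gas phase.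

What of the energy of the whole step, from the two separate molecules to the ring compound? The geometry's own level has a reaction energy of -26.7 kcal/mol in electronic energy between the separate, relaxed molecules of the two sides at B3LYP-D3(BJ)/def2-SVP in the gas phase. Stripped of the dispersion term, the step shows a reaction energy of -20.2 kcal/mol in electronic energy between the separate, relaxed molecules of the two sides at B3LYP/def2-SVP//B3LYP-D3(BJ)/def2-SVP in the gas phase. Then comes a reaction energy of -21.4 kcal/mol in electronic energy between the separate, relaxed molecules of the two sides at B3LYP/6-31G(d)//B3LYP-D3(BJ)/def2-SVP in the gas phase. The series closes with a reaction energy of -29.8 kcal/mol in electronic energy between the separate, relaxed molecules of the two sides at ωB97M-V/def2-TZVP//B3LYP-D3(BJ)/def2-SVP in the gas phase.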